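Start with what the forecaster had on its desk, and keep in mind what it lacked. It could see the two structures, the bonds that change, the level of theory and the medium. It could see no number from the calculation: you will meet those later, and it never did. The step, as drawn: `Clc1cccc([C:6](=[O:8])[CH2:1][SiH3:5])c1>>Clc1cccc([C:6]([O:8][SiH3:5])=[CH2:1])c1`. As drawn, from left to right, this step is a 1,3-shift of a silyl group from carbon to oxygen.

Read the drawing with me. What do you have on the left? C1 is a methylene carbon standing between the silyl group and the carbonyl carbon C6, and C6 also carries a benzene ring with chlorine in the meta position. O8 is double-bonded to C6. And on the right? The silyl group, with Si5 at its centre, now stands on O8, and C1 has become a methylene end double-bonded to C6. Which bonds must change? Si5-C1 breaks and the new bond Si5-O8 forms. In the framework, C6-O8 drops to a single bond and C1-C6 rises to a double bond. Silicon keeps its three hydrogens, and the chlorinated ring is drawn alike on both sides.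

Now put yourself in the forecaster's place. What would the saddle point look like? The forecaster pictured silicon bridging carbon and oxygen. The forecaster reasoned that silicon bearing only hydrogens would expand its coordination readily. It also reasoned that the carbon-silicon bond would have to stretch before the oxygen could take over. The forecaster judged that this stretching would be the main price of the barrier. It expected the meta-chlorophenyl group on C6 to conjugate with the developing double bond and to withdraw a little electron density. That should ease the charge on the carbonyl oxygen and take a little off the barrier. The forecaster concluded with a single figure for that barrier. The forecaster argued that the bridge would force both partial bonds to be long. It expected the carbon-silicon bond and the oxygen-silicon bond each to stretch past its normal length, and it guessed a figure for each. The forecaster concluded that the transition state would be central.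

So what do the optimised structures say? Take the breaking bond. The calculation has an Si5-C1 distance of 1.90 Å at the reactant end of the path and an Si5-C1 distance of 2.25 Å at the transition state. The forecast of 2.25 Å for Si5-C1 was exactly right, which counts as a hit.

The oxygen side comes next, and across the path the structures have an Si5-O8 distance of 1.68 Å at the product end of the path and an Si5-O8 distance of 1.92 Å at the transition state. The forecast of 1.95 Å for Si5-O8 was 0.03 Å too long, which counts as a hit.

How high is the pass, then? Here the level is PBE0-D3(BJ)/def2-TZVP//B3LYP-D3(BJ)/def2-SVP in the gas phase, energies are told in electronic energy with zero-point energy and a barrier is measured from the minimum at the reactant end of the path, save where something else is named. The climb comes out as a 25.4 kcal/mol barrier at PBE0-D3(BJ)/def2-TZVP//B3LYP-D3(BJ)/def2-SVP in the gas phase, in electronic energy with zero-point energy, above the minimum at the reactant end of the path. The blind forecast of 33.0 kcal/mol for the barrier in electronic energy with zero-point energy above the minimum at the reactant end of the path at PBE0-D3(BJ)/def2-TZVP//B3LYP-D3(BJ)/def2-SVP in the gas phase was 7.6 kcal/mol too high. And what of the two ends? The balance of the step stands at a -6.1 kcal/mol reaction energy at PBE0-D3(BJ)/def2-TZVP//B3LYP-D3(BJ)/def2-SVP in the gas phase, in electronic energy with zero-point energy, between the minima at the two ends of the path.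

Now for the look of the saddle point. By bond order is meant the Wiberg bond order in the IAO basis, by charge the IAO charge, at B3LYP-D3(BJ)/def2-SVP. The two bonds to silicon stand at an Si5-O8 bond order of 0.45 at the transition state and an Si5-C1 bond order of 0.42. In the framework, the same structure shows a C1-C6 bond order of 1.34 and a C6-O8 bond order of 1.35. What about the atoms at the breaking bond? Silicon has 0.64 e on Si5 at the reactant end of the path and 0.76 e on Si5 at the transition state. Its carbon partner has -0.57 e on C1 at the reactant end of the path and -0.52 e on C1 at the transition state.

Does anything interrupt the path between the two ends? Along the path the bonds change in one stage. How far has each bond come at the top? Si5-O8 has covered 56% of the way to its product bond order at the transition state, and Si5-C1 has covered 54% of the way to its product bond order. The two forming and breaking bonds have made 55% of their change in bond order on average. The blind forecast that the transition state would be central holds: this is a central transition state.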